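In `c1ccc([N+:8](=[CH2:3])[O-:7])cc1` the nitrogen N8 bears a phenyl ring, the oxygen O7 and the methylene carbon C3; N8 carries a formal positive charge and O7 a formal negative charge. In `Clc1cccc([C:4]#[CH:9])c1` the alkyne carbon C4 bears a chlorophenyl ring, and the terminal carbon C9 bears a hydrogen. The step as drawn is `c1ccc([N+:8](=[CH2:3])[O-:7])cc1.Clc1cccc([C:4]#[CH:9])c1>>Clc1cccc([C:4]2=[CH:9][O:7][N:8](c3ccccc3)[CH2:3]2)c1`. The step drawn here, read from left to right, is a 1,3-dipolar cycloaddition of a nitrone to an alkyne. C3-C4 and O7-C9 are the two bonds that form, and C3-N8 drops to a single bond. C4-C9 is drawn triple on the left and double on the right. The phenyl ring stays on N8 and the chlorophenyl ring stays on C4. At the saddle point the reacting atoms C3, C4, C9, O7 and N8 form a ring of five atoms.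

The saddle point and the minima on both sides were optimised at B3LYP-D3(BJ)/def2-SVP; every other level is a single point on those geometries. How high is the barrier at each level? What does the dispersion term do to it? The level is B3LYP-D3(BJ)/def2-SVP in the gas phase, the energies are given in electronic energy and a barrier is counted from the separated molecules, unless something else is named. The first shift belongs to the dispersion term. At B3LYP-D3(BJ)/def2-SVP, in electronic energy, the D3(BJ) dispersion term lowers the barrier, counted from the separated molecules, by 7.4 kcal/mol. A second shift comes next. With B3LYP-D3(BJ)/def2-SVP as the reference, ωB97M-V/def2-TZVP//B3LYP-D3(BJ)/def2-SVP gives a barrier, counted from the separated molecules, that is 4.8 kcal/mol higher, in electronic energy in the gas phase. As for the height of the climb itself, with the saddle point and the minima on both sides kept as optimised at B3LYP-D3(BJ)/def2-SVP, the barrier in electronic energy above the separated molecules in the gas phase comes to 5.5 kcal/mol at B3LYP-D3(BJ)/def2-SVP, 12.9 kcal/mol at B3LYP/def2-SVP and 10.3 kcal/mol at ωB97M-V/def2-TZVP.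

How much energy separates the two sides of the step? The calculation gives a reaction energy of -55.6 kcal/mol in electronic energy between the separate, relaxed molecules of the two sides at B3LYP-D3(BJ)/def2-SVP in the gas phase. Next stands a reaction energy of -49.3 kcal/mol in electronic energy between the separate, relaxed molecules of the two sides at B3LYP/def2-SVP//B3LYP-D3(BJ)/def2-SVP in the gas phase. The third figure is a reaction energy of -53.4 kcal/mol in electronic energy between the separate, relaxed molecules of the two sides at ωB97M-V/def2-TZVP//B3LYP-D3(BJ)/def2-SVP in the gas phase.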